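Look at this case with me. A forecaster was given the structures, the bonds that change, the level, the medium and the question, and it saw none of the numbers of the calculation. You start from the same place, so here is the step as drawn: `CC[C:3]1=[C:2](Cl)[CH2:8][N:4]=[N:1][CH2:7]1>>CC[C:3]([C:2](Cl)=[CH2:8])=[CH2:7].[N:4]#[N:1]`.

As drawn, from left to right, this step is a retro-Diels-Alder loss of dinitrogen from a 3,6-dihydropyridazine to a diene.

Read the drawing atom by atom. The reactant is a six-membered ring. C2 carries the chlorine and C3 carries the ethyl group, and a double bond joins these two carbons. C8 stands next to C2 and is bonded to N4, while C7 stands next to C3 and is bonded to N1. N1 and N4 are joined by a double bond. What has to happen? C8-N4 and C7-N1 break, and the two nitrogens leave as dinitrogen with a triple bond between them. C2-C3 drops to a single bond, while C8-C2 and C3-C7 each rise to a double bond. All of this you can see without any computing.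

What would you conclude from the drawing alone? The forecaster reasoned that the step would be strongly exothermic because dinitrogen would form. It concluded that the transition state should be early. The forecaster expected the two carbon-nitrogen bonds to be stretched only moderately at that point. It thought the chlorine on C2 would pull electron density from the diene fragment. That pull should slightly disfavour the new alkene at C8. The forecaster therefore expected C8-N4 to be stretched a little less than C7-N1. It guessed one length for each bond, with C7-N1 the longer of the two. The forecaster judged that the barrier would sit where nitrogen loss from this ring type typically sits, and it guessed a single figure.

Now we turn to the calculation, and the ground rules come before any energy. What follows is electronic energy at ωB97M-V/def2-TZVP on geometries from B3LYP-D3(BJ)/def2-SVP in the gas phase wherever nothing else is named, with each barrier counted from the minimum at the reactant end of the path.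

Start with the overall balance of the step: the calculation arrives at a reaction energy of -36.2 kcal/mol in electronic energy between the minima at the two ends of the path at ωB97M-V/def2-TZVP//B3LYP-D3(BJ)/def2-SVP in the gas phase. What does the climb cost? This step carries a barrier in electronic energy above the minimum at the reactant end of the path at ωB97M-V/def2-TZVP//B3LYP-D3(BJ)/def2-SVP in the gas phase that comes to 14.1 kcal/mol. The blind forecast of 30.0 kcal/mol for the barrier in electronic energy above the minimum at the reactant end of the path at ωB97M-V/def2-TZVP//B3LYP-D3(BJ)/def2-SVP in the gas phase lies 15.9 kcal/mol over the calculated value.

What stands at the top of that climb? The calculation locates a saddle point with a single imaginary frequency of 539i cm-1. The path has a single stage.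

Now look at the two carbon-nitrogen bonds, one at a time. On the chlorine side of the ring, the optimised structures have C8-N4 measuring 1.50 Å at the reactant end of the path and C8-N4 measuring 1.83 Å at the transition state. The forecast of 2.04 Å for C8-N4 is 0.21 Å longer than the calculated value. On the ethyl side, the computed geometries give C7-N1 measuring 1.50 Å at the reactant end of the path and C7-N1 measuring 1.84 Å at the transition state. The forecast of 2.10 Å for C7-N1 is 0.26 Å longer than the calculated value. How does the motion divide between them? Of the stretching of the two breaking bonds in the imaginary mode, C8-N4 makes up 48%, and of the stretching of the two breaking bonds in the imaginary mode, C7-N1 makes up 52%.

Lengths tell you only part of the story, so let us read the bonding as well. By bond order is meant the Wiberg bond order in the IAO basis, by charge the IAO charge, at B3LYP-D3(BJ)/def2-SVP. For the two breaking bonds, the bond order of C8-N4 at the transition state, 0.58, and that of C7-N1, 0.58, are about the same. What about the carbon-carbon bonds at the ends of the new diene? You find a bond order of 1.28 for C8-C2 at the transition state and a bond order of 1.27 for C3-C7. The remaining two bonds on your list show a bond order of 2.36 for N1-N4 and a bond order of 1.49 for C2-C3.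

How far have the breaking bonds come? C8-N4 stands at 39% of its change in bond order, and C7-N1 stands at 40% of its change in bond order. On average the two breaking bonds stand at 40% of their change in bond order. Along the path C7-N1 and C8-N4 change together. C7-N1 and C8-N4 are about equally far along at the transition state, with a synchronicity of 0.99 at the transition state. The blind forecast that the transition state would be early holds: the saddle point is early.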